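`C[C:1]#[C:9][C@@H:8](c1c(F)c(F)c(F)c(F)c1F)[O:3][S:6]C`

You have one bond to make, C1-S6, and one to break, C8-O3, in this reaction: `C[C:1]#[C:9][C@@H:8](c1c(F)c(F)c(F)c(F)c1F)[O:3][S:6]C>>C[C:1](=[C:9]=[CH:8]c1c(F)c(F)c(F)c(F)c1F)[S@:6](C)=[O:3]`. As drawn, from left to right, this step is a [2,3]-sigmatropic rearrangement of a propargylic sulfenate to an allenyl sulfoxide.

What is the molecule on the left? It is `C[C:1]#[C:9][C@H:8]([O:3][S:6]C)c1c(F)c(F)c(F)c(F)c1F`, a sulfenate: O3 is bonded to C8 and to S6, and S6 carries a methyl group. What sits on C8? You find one hydrogen, O3, C9 and a ring of six carbons that bears five fluorine atoms, a pentafluorophenyl group. C9 is triple-bonded to C1, and C1 carries the second methyl group of the molecule. Which carbon takes S6? It is C1, the alkyne carbon two bonds along from C8. At the transition state, C1, C9, C8, O3 and S6 form a ring of five atoms.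

And the molecule on the right? It is `C[C:1](=[C:9]=[CH:8]c1c(F)c(F)c(F)c(F)c1F)[S@:6](C)=[O:3]`, an allene and a sulfoxide in one molecule. C1-C9, a triple bond on the left, is a double bond here, and C9-C8 rises to a double bond, so the two double bonds meet at C9. C1 now carries its methyl group and S6, while C8 carries one hydrogen and the fluorinated ring. S6 is bonded to C1 and to its methyl group, and O3-S6 rises to a double bond. Where does the drawing give a configuration? It gives one at C8 on the left and one at S6 on the right.

The energies are electronic, in the gas phase; each reaction energy is taken between the reactant and the product, each at its lowest located minimum; the geometries come from B3LYP-D3(BJ)/def2-SVP and stay the same at both levels. The reaction energy of this step is 0.8 kcal/mol at B3LYP-D3(BJ)/def2-SVP, -5.3 kcal/mol at ωB97M-V/def2-TZVP, a shift of -6.1 kcal/mol; the reaction energy's sign turns between the two levels. For this class (89 counted steps), the median shift is -7.8 kcal/mol and eight of ten fall between -9.2 kcal/mol and -6.7 kcal/mol; among those counted, this step lies over that span. With a further step of this class in hand, take 7.8 kcal/mol off the value at B3LYP-D3(BJ)/def2-SVP, and the result estimates that step's reaction energy at ωB97M-V/def2-TZVP, usually to within 1.4 kcal/mol, that span's farthest reach from its median; what the margin covers is the shift's spread among the counted steps, not the error of either level. This step by the rule: 0.8 kcal/mol less 7.8 kcal/mol comes to -7.0 kcal/mol; the value computed at ωB97M-V/def2-TZVP is -5.3 kcal/mol, 1.7 kcal/mol away, outside the margin.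

How often such an estimate holds was counted on some computed cases of the class; for further cases it may hold less often.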